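A forecaster shown `N#Cc1ccc([C:8]2=[C:1](F)[C:7](=[O:4])[C:5](=[O:6])[O:2]2)cc1>>N#Cc1ccc([C:8]([C:1](F)=[C:7]=[O:4])=[O:2])cc1.[C-:5]#[O+:6]` would think at once of C5, the ring carbon that carries O6, and of how it could leave with that oxygen.

As drawn, from left to right, this step is a loss of carbon monoxide from a furan-2,3-dione to an alpha-oxoketene.

What do the structures themselves show? The reactant holds a five-membered ring. Going round it, one meets O2, C5, C7, C1 and C8. C8 carries an aryl ring with a cyano group, C1 carries the fluorine, C7 carries O4 and C5 carries O6. C1 and C8 share a double bond. As drawn, O2-C5 and C5-C7 break, and C5 leaves with O6 as carbon monoxide. O2-C8 rises to a double bond, C7-C1 rises to a double bond, C5-O6 rises to a triple bond, and C1-C8 drops to a single bond. The atoms that stay behind make up the alpha-oxoketene `N#Cc1ccc(C(=O)C(F)=C=O)cc1`.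

What would somebody expect from that drawing alone? The forecaster reasoned that O2 would be the better leaving partner. It argued that the lone pairs of O2 could push into the carbonyl growing at C8. The forecaster pictured O2-C5 as the more stretched of the two ring bonds, and it expected C5-C7 to stay partly bonded. For the height of the barrier, the forecaster reasoned that this ring should give up C5 on gentle heating, and that the figure should be judged from that. On the place of the saddle point, the forecaster thought that both ring bonds would be stretched, and that the ketene and the free diatomic would still be unformed. It concluded that the transition state should lie near the middle of the path.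

Now the energies. Here the level is ωB97M-V/def2-TZVP//B3LYP-D3(BJ)/def2-SVP in the gas phase, energies are told in electronic energy with zero-point energy and a barrier is measured from the minimum at the reactant end of the path, save where something else is named.

Where do the two ends of the path stand? The step carries a reaction energy that comes to 16.9 kcal/mol between the minima at the two ends of the path, in electronic energy with zero-point energy at ωB97M-V/def2-TZVP//B3LYP-D3(BJ)/def2-SVP in the gas phase.

How high is the climb between them? On the geometries optimised at B3LYP-D3(BJ)/def2-SVP, the saddle point's and those of the minima on both sides, the barrier in electronic energy with zero-point energy above the minimum at the reactant end of the path in the gas phase comes to 32.0 kcal/mol at B3LYP-D3(BJ)/def2-SVP, 29.4 kcal/mol at M06-2X/6-311+G(d,p), 36.9 kcal/mol at PBE0-D3(BJ)/def2-TZVP, 32.3 kcal/mol at ωB97X-D/def2-TZVP and 29.4 kcal/mol at ωB97M-V/def2-TZVP. The blind forecast of 27.0 kcal/mol for the barrier in electronic energy with zero-point energy above the minimum at the reactant end of the path at ωB97M-V/def2-TZVP//B3LYP-D3(BJ)/def2-SVP in the gas phase proved 2.4 kcal/mol too low.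

What does the saddle point look like? The calculation locates it with a single imaginary frequency of 152i cm-1. O2-C5 makes up 28% of the stretching of the two breaking bonds in the imaginary mode, and C5-C7 makes up 72% of the stretching of the two breaking bonds in the imaginary mode.

How long is the carbon-oxygen bond there? The path begins with O2-C5 measuring 1.39 Å at the reactant end of the path, and the optimised saddle point has O2-C5 measuring 2.25 Å at the transition state. The forecast of 1.98 Å for O2-C5 proved 0.27 Å too short.

And the carbon-carbon bond? The path begins with C5-C7 measuring 1.55 Å at the reactant end of the path, and the saddle point has C5-C7 measuring 2.23 Å at the transition state. The forecast of 1.80 Å for C5-C7 proved 0.43 Å too short.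

How far have the bonds come in electronic terms? Charges are IAO charges and bond orders are Wiberg bond orders in the IAO basis, at B3LYP-D3(BJ)/def2-SVP. The two ring bonds to C5 stand at a bond order of 0.15 for O2-C5 at the transition state and a bond order of 0.25 for C5-C7. Elsewhere in the ring, the computed structure has a bond order of 1.63 for O2-C8, a bond order of 1.43 for C7-C1 and a bond order of 1.14 for C1-C8. O2-C5 has covered 86% of the way to its product bond order, and C5-C7 has covered 71% of the way to its product bond order. On average the two breaking bonds stand at 79% of their change in bond order.

As for where the saddle point lies along the path, the blind forecast that the transition state would be central does not hold: the transition state is late.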